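Student: How high is the barrier when `CC(=O)N(N)C(=O)O` falls apart into `CC(=O)O` and `NN=C=O`, and what does the transition state look like?

A good way into this is to follow somebody who tried to answer it blind. That forecaster could see the drawn structures, the list of bonds that change, and the method and medium of the calculation. It could see no energy, no distance and no bond order. Here is the reaction with its labels: `C[C:4](=O)[N:7](N)[C:6](=O)[OH:1]>>C[C:4](=O)[OH:1].N[N:7]=[C:6]=O`.

Read the structures with me. N7 carries three things: the acetyl carbon C4, an amino group, and the carboxyl carbon C6. C6 in turn carries the hydroxyl oxygen O1. In the products O1 sits on C4, inside acetic acid, and N7 and C6 stay joined in the other fragment. So C4-O1 forms, N7-C4 breaks and C6-O1 breaks. N7-C6 is drawn single on the left and rises to a double bond on the right. The four atoms O1, C6, N7 and C4 make up a ring of four at the transition state. The hydrogen on O1 stays where it is.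

Now the forecast. The forecaster reasoned that a ring of four atoms would give O1 poor angles for its approach to C4. It reasoned also that breaking two sigma bonds at once should be costly. Against this, the forecaster thought that N7 could leave readily once it pairs with the growing pi system of the new fragment, and that the acetyl carbon should take up O1 willingly. The forecaster judged that the amino group would matter little. Weighing these, it guessed a barrier that would be neither easy nor out of reach. For the geometry, the forecaster pictured bond making and bond breaking in balance. It expected the bond between N7 and the acetyl carbon to be stretched, and it expected the bond between C6 and the hydroxyl oxygen to be the longer of the two breaking bonds. The forecaster concluded that a balance of this kind should put the transition state about midway along the path.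

Then the calculation, geometry to begin with. At the start the molecule has an N7-C4 distance of 1.42 Å at the reactant end of the path and a C6-O1 distance of 1.33 Å. The saddle point found by the calculation shows 1.61 Å for C4-O1 and 1.99 Å for N7-C4 and 1.70 Å for C6-O1 at the transition state. It has a single imaginary frequency of 426i cm-1. A word on terms: by bond order is meant the Wiberg bond order in the IAO basis, by charge the IAO charge, at B3LYP-D3(BJ)/def2-SVP. On that scale, the bond order of N7-C4 at the transition state, 0.32, is smaller than that of C6-O1, 0.51. The calculation also gives a bond order of 0.62 for C4-O1 at the transition state and a bond order of 1.50 for N7-C6. As an average over the ring, the three forming and breaking bonds have made 59% of their change in bond order on average.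

For the energies a convention is needed: the level is ωB97M-V/def2-TZVP//B3LYP-D3(BJ)/def2-SVP in the gas phase and the energies are given in electronic energy, unless something else is named; a barrier is counted from the minimum at the reactant end of the path. The calculation gives a barrier of 59.2 kcal/mol in electronic energy above the minimum at the reactant end of the path at ωB97M-V/def2-TZVP//B3LYP-D3(BJ)/def2-SVP in the gas phase. For the whole step it gives a reaction energy of 17.5 kcal/mol in electronic energy between the minima at the two ends of the path at ωB97M-V/def2-TZVP//B3LYP-D3(BJ)/def2-SVP in the gas phase.

Now we can go through the guesses one at a time. On the energy: the blind forecast of 38.0 kcal/mol for the barrier in electronic energy above the minimum at the reactant end of the path at ωB97M-V/def2-TZVP//B3LYP-D3(BJ)/def2-SVP in the gas phase came out 21.2 kcal/mol too low. On the amide bond: the blind forecast of 1.68 Å for N7-C4 at the transition state came out 0.31 Å too short. On the bond to the hydroxyl oxygen: the forecast of 1.85 Å for C6-O1 came out 0.15 Å too long, which counts as a hit. But the guess that C6-O1 would be the longer of the two breaking bonds does not hold: N7-C4 is the longer. On the place of the saddle point along the path: the blind forecast that the transition state would be central holds: this is a central transition state.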